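`FC(F)(F)C(F)(F)[C:2](COC/[CH:4]=[CH:9]/[CH:7]=[CH2:5])=[CH2:8]`

Which bonds change, and between which labelled atoms, when this open-chain ether closes on itself?

As drawn, C2 carries a pentafluoroethyl group and a methylene that leads to the ether oxygen, and its double-bond partner C8 is an unsubstituted methylene end; C4, bonded to the other methylene on that oxygen, carries one hydrogen and starts a conjugated chain that ends at the methylene C5: `FC(F)(F)C(F)(F)[C:2](COC/[CH:4]=[CH:9]/[CH:7]=[CH2:5])=[CH2:8]>>FC(F)(F)C(F)(F)[C@@:2]12COC[C@H:4]1[CH:9]=[CH:7][CH2:5][CH2:8]2`.

The step drawn here, read from left to right, is an intramolecular Diels-Alder reaction.

The reactant holds both partners of that reaction in one chain. The four carbons C4, C9, C7 and C5 form the diene, with double bonds between C4 and C9 and between C7 and C5, and a single bond between C9 and C7. C4 and C5 are its two ends. C9 and C7 each bear one hydrogen, and C5 bears two. The alkene is the pair C2 and C8: C2 bears no hydrogen, and C8 bears two. The tether between C2 and C4 has three atoms, methylene, oxygen and methylene, and none of them is among the atoms whose bonds change.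

Two bonds form. C5-C8 forms between the two methylene ends. C4-C2 forms between the two carbons that carry the tether. C9-C4 drops to a single bond, C5-C7 drops to a single bond, and C8-C2 drops to a single bond. C7-C9 rises to a double bond.

The product `FC(F)(F)C(F)(F)[C@:2]12[CH2:8][CH2:5][CH:7]=[CH:9][C@@H:4]1COC2` is bicyclic: a six-membered carbocycle with its one double bond between C7 and C9 shares the new C4-C2 bond with a five-membered ring that holds the ether oxygen. C2 is now a quaternary carbon bearing the pentafluoroethyl group, C4 is a ring-fusion carbon with one hydrogen, and C5 and C8 are ring methylenes.

B3LYP-D3(BJ)/def2-SVP for energies, geometries and harmonic frequencies alike, an ideal gas at 298.15 K and 1 atm; in this class one molecule passes through the saddle point, and barriers count from the reactant at its lowest located minimum. The Gibbs free energy of activation is the electronic barrier plus the changes in zero-point energy and thermal enthalpy, plus the entropy term, which is minus the temperature times the change in entropy. A correction of +6.2 kcal/mol leads from 21.3 kcal/mol in electronic energy to 27.5 kcal/mol in free energy. By itself the entropy term is +6.4 kcal/mol: on one molecule's way to the saddle point, translation and nearly all rotation stay as they were. Over 338 counted reactions of the class: a median of +4.1 kcal/mol, +2.8 kcal/mol to +5.1 kcal/mol for four in five; here it lies over that range. What to try on a further reaction of the class: add 4.1 kcal/mol, allow a margin of 1.3 kcal/mol; at least four cases in five stayed inside that. Here: 25.4 kcal/mol by the sum, 27.5 kcal/mol by the calculation: 2.1 kcal/mol apart, outside the margin.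

How often such an estimate holds was counted on some computed cases of the class; for further cases it may hold less often.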